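The forecaster could see the drawn structures, the list of bonds that change, the level and the medium; of the calculation's numbers it could see nothing. The reactant is `CC(N)CC=O`, and it falls apart into `C=CC` and `NC=O`. With labels the step reads `C[CH:5]([NH2:7])[CH2:2][CH:3]=O>>C[CH:5]=[CH2:2].O=[CH:3][NH2:7]`. The amino nitrogen N7 leaves C5 and ends up on the aldehyde carbon C3. N7-C3 forms, C2-C3 breaks and C5-N7 breaks. No hydrogen changes place in the drawn structures.

What would such a step cost? The forecaster reasoned that the four atoms C5, C2, C3 and N7 close a loop and that the amino group would migrate across it in one motion. It reasoned that a four-centre shift of this kind should be orbitally awkward and should carry a high barrier. The forecaster thought the lone pair on N7 could reach for C3 and that the new bond could start to build while the old ones were still there. To the forecaster, this help and the methyl group on C5 would ease the cost a little, and the overall energy change was expected to pull the barrier down only slightly.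

How would the saddle point look? The forecaster expected both breaking bonds to be stretched but not severed, with C5-N7 expected to be the longer of the two because nitrogen would depart as its new bond builds. It reasoned that both cleavages and the new bond should be about midway, so the transition state should be central.

Now the geometry. In the optimised saddle point the reacting atoms form a ring of four atoms, and the vibrational analysis has a single imaginary frequency of 610i cm-1. The carbon-carbon bond starts as C2-C3 measuring 1.51 Å at the reactant end of the path and appears as C2-C3 measuring 1.85 Å at the transition state. On this distance, the forecast of 2.05 Å for C2-C3 was 0.20 Å too long.

The bond from carbon to the departing nitrogen comes next. It begins as C5-N7 measuring 1.46 Å at the reactant end of the path, and the saddle point has C5-N7 measuring 2.01 Å at the transition state. The forecast of 2.10 Å for C5-N7 was 0.09 Å too long, which counts as a hit. The new bond completes the ring, with N7-C3 measuring 1.54 Å.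

How high is the saddle point? A convention is needed for that: unless something else is named, an energy here is an electronic energy at ωB97M-V/def2-TZVP on geometries from B3LYP-D3(BJ)/def2-SVP in the gas phase, and a barrier is counted from the minimum at the reactant end of the path. The computed climb is a barrier of 61.8 kcal/mol in electronic energy above the minimum at the reactant end of the path at ωB97M-V/def2-TZVP//B3LYP-D3(BJ)/def2-SVP in the gas phase. For this energy, the blind forecast of 62.0 kcal/mol for the barrier in electronic energy above the minimum at the reactant end of the path at ωB97M-V/def2-TZVP//B3LYP-D3(BJ)/def2-SVP in the gas phase was 0.2 kcal/mol too high, which counts as a hit.

How far have the bonds come at that point? Here charges are IAO charges and bond orders are Wiberg bond orders in the IAO basis, at B3LYP-D3(BJ)/def2-SVP. By this count N7-C3 has covered 65% of the way to its product bond order at the transition state, while C2-C3 has covered 44% of the way to its product bond order. For the third bond, C5-N7 has covered 59% of the way to its product bond order. Over the set, the three forming and breaking bonds have made 56% of their change in bond order on average. As to where the saddle point lies along the path, the blind forecast that the transition state would be central holds: this is a central transition state.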